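A: Take the step as drawn: `O=C1/C(=C\c2c(C)[c:9]c(OC[CH:7]=[CH2:8])cc2C)C(=NO1)c1sccc1>>N1OC(=O)/C(C=1c1cccs1)=C\c1c(C)[c:9]2c(cc1C)OC[C@H:7]2[CH2:8]`. C9 is the open ring carbon. One neighbour of C9 carries the ether oxygen, and the other carries a methyl group. From that oxygen a methylene group leads to C7, the inner alkene carbon, and C8 is the terminal methylene of the alkene.

B: What else stands on the arene?

A: A second methyl group, and between the two methyl groups the carbon with the alkene link to the heterocycle that holds the thiophene ring. None of these groups carries a reacting atom.

B: Which bonds change?

A: C7-C9 forms, a new bond between the open ring carbon and the inner alkene carbon. C8-C7 becomes a single bond, and in the product C8 is the open carbon. This is a five-membered ring closure by an aryl radical onto an allyl group.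

B: Two things are open, then. How close are C7 and C9 at the saddle, and what has become of C8-C7 there?

A: The transition state has a C7-C9 distance of 2.33 Å at the transition state, with a C8-C7 length of 1.34 Å in the transition structure.

B: And the structures on either side of it?

A: On one side stands C8-C7 at 1.32 Å at the path's start. The other side shows C7-C9 at 1.53 Å at the path's end, with C8-C7 measuring 1.48 Å in the path's last minimum.

B: How high is the climb, and where does the step come out?

A: For the energies, numbers mean gas-phase free energy (298 K and 1 atm, Grimme's treatment of low modes), counted from the minimum at the start of the path. Behind energies and structures stands OrbMol v2, which is a neural network potential. The ring closure comes with a barrier of 2.9 kcal/mol. The path was traced from a single initial conformer.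

B: And the product side?

A: The step comes out with a reaction energy that comes to -33.1 kcal/mol from start to end of the path. The potential was built to copy ωB97M-V/def2-TZVPD.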